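Student: How high is the barrier for this fragmentation, and what does its transition state look like?

Let us begin with what the forecaster could see, and what not. It had the drawn structures, the list of bonds that change, the level of theory and the medium. It had no number of the calculation. The reactant is `[H]/N=[C:7](/[CH3:9])[CH2:2]C[CH:6]=[O:5]`, an open chain with an imine at one place and an aldehyde at the end. The products are `OC1CC1`, a three-membered carbon ring that bears a hydroxyl group, and `[CH2:9]=[C:7]=N`, in which C7 sits between a nitrogen and the methylene carbon C9. The labels in `[H]/N=[C:7](/[CH3:9])[CH2:2]C[CH:6]=[O:5]>>C1[CH:6]([OH:5])[CH2:2]1.N=[C:7]=[CH2:9]` let us go through the changes one at a time. C2-C6 forms, and this closes the small ring. O5-H9 forms, which puts the hydrogen on the former aldehyde oxygen. C2-C7 breaks, which sets the two fragments apart. C9-H9 breaks, which takes the hydrogen from the methyl group. The reacting atoms form a ring of six at the transition state.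

From these structures alone the forecaster reasoned toward a costly step. It thought that the methyl hydrogen next to the imine would be given up unwillingly. It judged that a neutral aldehyde oxygen would be a reluctant taker of that hydrogen. Both products, the cumulated fragment and the small ring, were expected to lie high in energy. The barrier was therefore expected to exceed that of an ordinary retro-ene reaction. The forecaster argued that high-lying products should push the saddle point toward the product side, so it committed to a late transition state. In such a geometry the hydrogen would be past the midpoint of its journey. The forecaster pictured C9-H9 as already stretched a good deal, and it pictured O5-H9 as already short, so that the hydrogen should stand closer to oxygen than to carbon.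

Now to the calculation, beginning with geometry. Take the bond that gives the hydrogen away. At the start the optimised structure has a C9-H9 distance of 1.10 Å at the reactant end of the path, and the saddle point shows a C9-H9 distance of 1.23 Å at the transition state. The forecast of 1.40 Å for C9-H9 is 0.17 Å longer than the calculated value. On the receiving side, the same structure has an O5-H9 distance of 1.38 Å, on the way to an O5-H9 distance of 0.97 Å at the product end of the path. For this contact, the blind forecast of 1.20 Å for O5-H9 at the transition state is 0.18 Å shorter than the calculated value.

The carbon skeleton is the other part of the six-atom ring. The calculation finds a C2-C7 distance of 2.44 Å and a C2-C6 distance of 1.76 Å.

Lengths alone do not tell how far each bond has come, and for that a word on definitions is needed: bond orders are Wiberg bond orders in the IAO basis and charges are IAO charges, at B3LYP-D3(BJ)/def2-SVP. By this measure, C2-C7 has covered 76% of the way to its product bond order at the transition state, and C2-C6 has covered 66% of the way to its product bond order. For the two bonds to the hydrogen, C9-H9 has covered 37% of the way to its product bond order, and O5-H9 has covered 35% of the way to its product bond order. Over the whole set, on average the four forming and breaking bonds stand at 53% of their change in bond order. That brings us to the place of the saddle point on the path. The blind forecast that the transition state would be late does not hold: the saddle point is central.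

What remains is your question about the height. A convention comes before any energy: energies are given in electronic energy at M06-2X/def2-TZVP//B3LYP-D3(BJ)/def2-SVP in the gas phase, unless something else is named, and a barrier is counted from the minimum at the reactant end of the path. Between the two ends, the computed path has a reaction energy of 42.0 kcal/mol in electronic energy between the minima at the two ends of the path at M06-2X/def2-TZVP//B3LYP-D3(BJ)/def2-SVP in the gas phase. The climb to the saddle point comes out as an 89.1 kcal/mol barrier in electronic energy above the minimum at the reactant end of the path at M06-2X/def2-TZVP//B3LYP-D3(BJ)/def2-SVP in the gas phase. Set against that number, the blind forecast of 55.0 kcal/mol for the barrier in electronic energy above the minimum at the reactant end of the path at M06-2X/def2-TZVP//B3LYP-D3(BJ)/def2-SVP in the gas phase lies 34.1 kcal/mol under the calculated value.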